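How high is the barrier of `C/C(c1ccncc1)=[C:9]1/[CH2:5][C:1](=O)[O:7]1>>CC(c1ccncc1)=[C:9]=[CH2:5].O=[C:1]=[O:7]`, and in which kind of energy and from which zero is it counted?

The reactant is a lactone with a four-membered ring. C9 carries an exocyclic double bond to a carbon bearing a methyl group and a pyridyl ring. C5 is a methylene group joined to C9 and C1, C1 is the carbonyl carbon, and O7 links C1 to C9. As drawn, C5-C1 breaks and O7-C9 breaks, while C5-C9 rises to a double bond and C1-O7 rises to a double bond. The step drawn here, read from left to right, is a loss of carbon dioxide from a 4-alkylidene beta-lactone to an allene.

The forecaster reasoned that a thermal fragmentation of a small lactone ring should have a high barrier. It expected the two ring bonds to weaken together, while the new pi systems would be only partly developed. The forecaster expected ring opening to lower the barrier. It expected the carbon-oxygen bond to lengthen ahead of the carbon-carbon bond, and mistakenly inferred that positive charge would build on the carbon bearing the methyl group and the pyridyl ring, whereas the carbon that loses the oxygen is C9, which bears neither. On that premise, the methyl group and the aryl ring should both ease that charge, though the pyridine ring would be a weaker donor than a plain phenyl ring. For the products, the forecaster thought that ring opening and the formation of carbon dioxide would help. An allene should be less stable than a conjugated alkene, and its orthogonal geometry should partly disrupt the conjugation with the aryl ring, though the forecaster was probably mistaken on this last point, as the ring can still conjugate with the adjacent double bond. The forecaster concluded that the step should run downhill in electronic energy.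

Energies are given in electronic energy at ωB97M-V/def2-TZVP//B3LYP-D3(BJ)/def2-SVP in the gas phase, unless something else is named, and a barrier is counted from the reactant at its lowest located minimum. The calculation finds a barrier in electronic energy above the reactant at its lowest located minimum at ωB97M-V/def2-TZVP//B3LYP-D3(BJ)/def2-SVP in the gas phase that comes to 51.5 kcal/mol. The blind forecast of 38.0 kcal/mol for the barrier in electronic energy above the reactant at its lowest located minimum at ωB97M-V/def2-TZVP//B3LYP-D3(BJ)/def2-SVP in the gas phase was 13.5 kcal/mol too low.

With the zero-point term, the step has a barrier in electronic energy with zero-point energy above the reactant at its lowest located minimum at ωB97M-V/def2-TZVP//B3LYP-D3(BJ)/def2-SVP in the gas phase that comes to 48.4 kcal/mol. The enthalpy scale brings a barrier in enthalpy above the reactant at its lowest located minimum at ωB97M-V/def2-TZVP//B3LYP-D3(BJ)/def2-SVP in the gas phase that comes to 49.0 kcal/mol. Free energy yields a barrier in free energy (harmonic, 1 atm) above the reactant at its lowest located minimum at ωB97M-V/def2-TZVP//B3LYP-D3(BJ)/def2-SVP in the gas phase that comes to 47.5 kcal/mol. The standard state of a free energy names the reference pressure or concentration at which each species is counted. Referred to a concentration, the step shows a barrier in free energy (harmonic, 1 M) above the reactant at its lowest located minimum at ωB97M-V/def2-TZVP//B3LYP-D3(BJ)/def2-SVP in the gas phase that comes to 47.5 kcal/mol. Grimme's treatment of the low modes leads to a barrier in free energy (low modes after Grimme, 1 atm) above the reactant at its lowest located minimum at ωB97M-V/def2-TZVP//B3LYP-D3(BJ)/def2-SVP in the gas phase that comes to 47.9 kcal/mol. At the concentration reference, that treatment leads to a barrier in free energy (low modes after Grimme, 1 M) above the reactant at its lowest located minimum at ωB97M-V/def2-TZVP//B3LYP-D3(BJ)/def2-SVP in the gas phase that comes to 47.9 kcal/mol.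

Back in electronic energy, the count can also start from the minimum that the path itself reaches on the reactant side. That zero yields a barrier in electronic energy above the minimum at the reactant end of the path at ωB97M-V/def2-TZVP//B3LYP-D3(BJ)/def2-SVP in the gas phase that comes to 51.5 kcal/mol.

The step ends with a reaction energy in electronic energy between the minima at the two ends of the path at ωB97M-V/def2-TZVP//B3LYP-D3(BJ)/def2-SVP in the gas phase that comes to -1.8 kcal/mol. It also carries a reaction energy in electronic energy between the minima at the two ends of the path at B3LYP-D3(BJ)/def2-SVP in the gas phase that comes to -3.4 kcal/mol. A further count yields a reaction energy in electronic energy between the separate, relaxed molecules of the two sides at ωB97M-V/def2-TZVP//B3LYP-D3(BJ)/def2-SVP in the gas phase that comes to 0.3 kcal/mol. On the energy of the whole step, the blind forecast of -8.0 kcal/mol for the reaction energy in electronic energy between the separate, relaxed molecules of the two sides at ωB97M-V/def2-TZVP//B3LYP-D3(BJ)/def2-SVP in the gas phase was 8.3 kcal/mol too low.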